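What did the forecaster have in hand? The two drawn structures, `c1n[n:1]([CH3:9])[c:4](=[O:3])o1` and `c1n[n:1][c:4]([O:3][CH3:9])o1`, the list of bonds that change, and the method and medium of the calculation. It had no energy, no length and no bond order.

What do the structures themselves say? In the reactant the methyl carbon C9 is bonded to the ring nitrogen N1, and N1 is bonded to C4, which bears the exocyclic oxygen O3. In the product C9 is bonded to O3. Between the two pictures C9-N1 breaks and C9-O3 forms. The drawn C4-O3 double bond drops to a single bond, and N1-C4 rises to a double bond. At the saddle point the reacting atoms C9, N1, C4 and O3 make a ring of four.

How high did the forecaster place the barrier? The forecaster pictured the methyl carbon held partly by both N1 and O3 in a tight four-membered arrangement. It reasoned that a shift of a saturated carbon of this kind is orbitally disfavoured when done in a single step. It thought that the cost of the breaking bond would have to be paid before the new bond could give anything back. It also expected the methyl carbon to carry cationic character over a bridge with poor overlap. The forecaster argued that the neighbouring ring heteroatoms would keep the barrier up.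

What did it expect of the geometry? The forecaster reasoned that N1 and O3 hang on the same carbon, so the bridging methyl could not be distant from either. It expected both partial bonds to be stretched by like amounts, and it concluded that breaking and forming would be balanced.

What are the lengths at the saddle point? The calculation has C9-N1 at 1.45 Å in the reactant as the data set optimised it and C9-O3 at 1.45 Å in the product as the data set optimised it. At the saddle point it gives 2.21 Å for C9-O3 and 2.30 Å for C9-N1 at the transition state, with a single imaginary frequency of 460i cm-1.

How far has each bond come? A word on terms: by bond order is meant the Wiberg bond order in the IAO basis, by charge the IAO charge, at B3LYP-D3(BJ)/def2-SVP on the data set's geometries. The calculation gives a C9-N1 bond order of 0.37 at the transition state and a C9-O3 bond order of 0.36. On each bond's share: C9-N1 stands at 63% of its change in bond order, and C9-O3 stands at 39% of its change in bond order. On the mean of the two: on average the two forming and breaking bonds stand at 51% of their change in bond order.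

How high is the saddle point? On convention: unless something else is named, an energy here is an electronic energy at B97-D3/def2-mSVP in the gas phase, and a barrier is counted from the reactant as the data set optimised it. The energies at B97-D3/def2-mSVP are those of the data set of Grambow, Pattanaik and Green; the set checked that the motion of the imaginary mode fits the bonds that change and reports no path followed down from the saddle point; bond orders, charges and any energy named at B3LYP-D3(BJ)/def2-SVP are ours, on the data set's geometries. The calculation gives a barrier of 75.1 kcal/mol in electronic energy at B97-D3/def2-mSVP in the gas phase (above the reactant as the data set optimised it). For the step as a whole it gives a reaction energy of 25.8 kcal/mol in electronic energy at B97-D3/def2-mSVP in the gas phase (between the two sides as the data set optimised them). For the way back it gives a reverse barrier of 49.3 kcal/mol in electronic energy at B97-D3/def2-mSVP in the gas phase (above the product as the data set optimised it).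

What became of each guess? On the barrier: the blind forecast of 58.0 kcal/mol for the barrier in electronic energy at B97-D3/def2-mSVP in the gas phase (above the reactant as the data set optimised it) came out 17.1 kcal/mol too low. On the forming bond: the blind forecast of 2.00 Å for C9-O3 at the transition state came out 0.21 Å too short. On the breaking bond: the forecast of 2.05 Å for C9-N1 came out 0.25 Å too short. On the position of the saddle point: the blind forecast that the transition state would be central holds: the transition state is central.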